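A: Read the two reactants as drawn, `[H]/N=[CH:4]/[NH:8]N` and `[H]/N=[CH:4]/[NH:8]C(C)=O`. In both, C4 carries H4 and N8 carries H8, and those two hydrogens leave as dihydrogen. H8-H4 is the one new bond, C4-H4 and N8-H8 break, and N8-C4 rises to a double bond. The one change is the group on N8, an atom that loses a bond in the step. The amino member has a second nitrogen there, and the acetyl member has a carbonyl carbon there.

B: What would one read into that change from the structures alone?

A: The forecaster reasoned that the neighbouring lone pair of the amino group would push the lone pair on N8 high in energy. It thought that lone pair would stay free to push toward C4. The acetyl carbonyl was expected to draw the same lone pair into delocalisation. That delocalisation would have to be given up on the way to the transition state. The forecaster expected the amino member to have the lower barrier, and it guessed the size of the gap from that cost. Barriers are counted from the minimum at the reactant end of the path; unless something else is named they are given in electronic energy, in the gas phase, at ωB97M-V/def2-TZVP//B3LYP-D3(BJ)/def2-SVP. The blind forecast that the amino member would have the lower barrier holds: the barrier in electronic energy above the minimum at the reactant end of the path at ωB97M-V/def2-TZVP//B3LYP-D3(BJ)/def2-SVP in the gas phase for the acetyl member, 92.6 kcal/mol, is higher than that for the amino member, 86.3 kcal/mol.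

B: How wide is the gap between the members?

A: In the calculation, the barrier in electronic energy above the minimum at the reactant end of the path at ωB97M-V/def2-TZVP//B3LYP-D3(BJ)/def2-SVP in the gas phase of the acetyl member lies 6.3 kcal/mol above that of the amino member. The blind forecast of 3.0 kcal/mol for the gap by which the amino member would lie below the other, both barriers taken in electronic energy above the minimum at the reactant end of the path at ωB97M-V/def2-TZVP//B3LYP-D3(BJ)/def2-SVP in the gas phase, came out 3.3 kcal/mol too small.

B: And at the level used for the geometry alone?

A: There the amino member has a barrier of 79.6 kcal/mol in electronic energy above the minimum at the reactant end of the path at B3LYP-D3(BJ)/def2-SVP in the gas phase for the amino member. The acetyl member has a barrier of 88.5 kcal/mol in electronic energy above the minimum at the reactant end of the path at B3LYP-D3(BJ)/def2-SVP in the gas phase for the acetyl member.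

B: Now the transition state of each member. Which bond do we look at?

A: The bond orders are of Wiberg's kind, in the IAO basis, at B3LYP-D3(BJ)/def2-SVP. N8-H8 is a bond on the atom that carries the group. In the optimised structures, the share of its change in bond order that N8-H8 has made at the transition state of the amino member, 75%, is larger than that at the transition state of the acetyl member, 64%.

B: The other breaking bond stands on C4, one atom along from the group. How far has C4-H4 come?

A: Here the share of its change in bond order that C4-H4 has made at the transition state of the amino member, 45%, is smaller than that at the transition state of the acetyl member, 61%.

B: Which bonds are further along inside each member?

A: At the transition state of the amino member, N8-H8 is further along than C4-H4, and at the transition state of the amino member, H8-H4 is less advanced than N8-H8. N8-H8 and C4-H4 are about equally far along at the transition state of the acetyl member, and at the transition state of the acetyl member, C4-H4 is further along than H8-H4.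

B: What of the new bond H8-H4, and the mean over all three?

A: The two members are about the same in the mean share of their change in bond order that the three forming and breaking bonds have made and the share of its change in bond order that H8-H4 has made, all at the transition state.

B: How evenly do the bonds change?

A: The synchronicity at the transition state of the acetyl member, 0.84, is larger than that at the transition state of the amino member, 0.78.

B: Where on the path does the saddle point sit, and where does the step end?

A: The transition state is central in both members. At the far end of the path, the reaction energy in electronic energy between the minima at the two ends of the path at ωB97M-V/def2-TZVP//B3LYP-D3(BJ)/def2-SVP in the gas phase for the amino member, 32.3 kcal/mol, is higher than that for the acetyl member, 29.9 kcal/mol.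

B: Does the barrier go along with the share of change that C4-H4 has made?

A: In this pair the lower barrier in electronic energy above the minimum at the reactant end of the path at ωB97M-V/def2-TZVP//B3LYP-D3(BJ)/def2-SVP in the gas phase goes with the smaller share of its change in bond order that C4-H4 has made at the transition state.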